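Two molecules meet in the reaction `O=C1CC[N+:1](=[CH2:6])[N-:3]1.CCCC[C:7]#[CH:2]>>CCCC[C:7]1=[CH:2][N:3]2C(=O)CC[N:1]2[CH2:6]1`. One partner, `[CH2:6]=[N+:1]1CCC(=O)[N-:3]1`, is built on a five-membered ring of a carbonyl carbon, two methylene groups and two nitrogens. N3 bears the formal negative charge and stands next to the carbonyl group. N1 bears the formal positive charge and holds the methylene group C6, outside the ring, by a double bond. The two nitrogens are bonded to each other, so C6, N1 and N3 form a chain of three atoms with C6 and N3 at its ends. The other partner, `[CH:2]#[C:7]CCCC`, is a terminal alkyne: C2 carries the hydrogen and C7 carries the butyl chain.

The step drawn here, read from left to right, is a 1,3-dipolar cycloaddition of an azomethine imine to an alkyne. As drawn, the ends of the three-atom chain bond to the two alkyne carbons. Two bonds form: C6-C7, which joins the methylene carbon to the carbon with the butyl chain, and N3-C2, which joins the nitrogen to the carbon with the hydrogen. C6-N1 drops to a single bond, and C7-C2, drawn triple in the alkyne, is drawn double in the product. C2 keeps its hydrogen, C7 keeps its butyl chain, and the carbonyl group stays on N3. The product has two five-membered rings that share the nitrogen-nitrogen bond.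

The drawing leaves open how high the barrier stands and where the transition state lies. Unless the sentence names something else, read every energy as electronic energy at B3LYP-D3(BJ)/def2-SVP in the gas phase and every barrier as measured from the complex of the two partners. By bond order is meant the Wiberg bond order in the IAO basis, by charge the IAO charge. The path has a single stage.

The pairs of atoms to watch are C6 with C7 and N3 with C2. 4% into the stretch of the path in which the bonds change, the electronic energy at B3LYP-D3(BJ)/def2-SVP in the gas phase stands at 7.1 kcal/mol above the complex of the two partners; C6-C7 is 2.69 Å long (bond order 0.06), N3-C2 is 2.56 Å long (0.06).

Where does the transition state lie? The transition state lies at 38% of the stretch of the path in which the bonds change. How high is the barrier there? The calculation puts the step at a barrier of 13.5 kcal/mol above the complex of the two partners, in electronic energy at B3LYP-D3(BJ)/def2-SVP in the gas phase. Beside it stands a barrier of 16.6 kcal/mol above the complex of the two partners, in electronic energy at ωB97M-V/def2-TZVP//B3LYP-D3(BJ)/def2-SVP in the gas phase. How far have the two forming bonds come at this transition state? Early or late is judged here by the bond orders: on average the two forming bonds have come 29% of their way at the transition state (early under 40%, late over 60%), which makes it early; the place on the way, in per cent of the stretch, is a second measure.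

Next, C6-C7 and N3-C2 are again the bonds to look at. 49% into the stretch of the path in which the bonds change, the electronic energy at B3LYP-D3(BJ)/def2-SVP in the gas phase stands at 11.4 kcal/mol above the complex of the two partners; C6-C7 is 2.03 Å long (bond order 0.52), N3-C2 is 2.13 Å long (0.42).

The point at 49% of that stretch is not the path's end: its energy stands 65.3 kcal/mol above the minimum at the product end of the path. The calculation gives a -53.9 kcal/mol reaction energy between the minima at the two ends of the path, in electronic energy at B3LYP-D3(BJ)/def2-SVP in the gas phase.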